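`CN(C)C(=O)[C:6]1([S@:8](C)=[O:4])CC[CH2:7]1`

Notes to self on this elimination, starting from what is drawn. C6 is a carbon of a four-membered ring and carries two groups outside the ring: the dimethylamide group, joined through its carbonyl carbon, and the sulfinyl sulfur S8, which holds a methyl group and the oxygen O4. S8 is drawn as a stereocentre. C7 is the ring neighbour of C6 and bears H7, one of its two hydrogens. The other two ring atoms are unlabelled methylene groups.

The reaction as drawn: `CN(C)C(=O)[C:6]1([S@:8](C)=[O:4])CC[CH2:7]1>>CN(C)C(=O)[C:6]1=[CH:7]CC1.C[S:8][OH:4]`.

The step drawn here, read from left to right, is a sulfoxide syn elimination.

Comparing the two sides: H7-C7 breaks and H7-O4 forms, and C6-S8 breaks as well. C7-C6 rises to a double bond, and S8-O4 drops to a single bond. The four-membered ring is still closed on the right-hand side, and the dimethylamide group is still on C6. The small molecule on the right has S8 bonded to the methyl group and to O4, and O4 carries the former H7. O4 is joined to S8, S8 to C6, C6 to C7 and C7 to H7, so the atoms that change partners form one connected chain.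

A note on conventions for everything below: bond orders are Wiberg bond orders in the IAO basis. What follows is electronic energy at B3LYP-D3(BJ)/def2-SVP in the gas phase, with each barrier counted from the minimum at the reactant end of the path, wherever nothing else is named.

The bonds to watch are H7-O4, H7-C7 and C6-S8. At 25% of the stretch of the path in which the bonds change, the electronic energy at B3LYP-D3(BJ)/def2-SVP in the gas phase is 11.5 kcal/mol above the minimum at the reactant end of the path, with H7-O4 at 1.88 Å (bond order 0.07), H7-C7 at 1.11 Å (0.87), C6-S8 at 2.25 Å (0.60).

Where does the transition state lie? The transition state is reached at 59% of the stretch of the path in which the bonds change.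

How high does it stand? The calculation has a 23.6 kcal/mol barrier in electronic energy above the minimum at the reactant end of the path at B3LYP-D3(BJ)/def2-SVP in the gas phase. Next to it stands a 37.4 kcal/mol barrier in electronic energy above the minimum at the reactant end of the path at ωB97M-V/def2-TZVP//B3LYP-D3(BJ)/def2-SVP in the gas phase.

How far have H7-O4, H7-C7 and C6-S8 changed in bond order at that point? At the transition state the three forming and breaking bonds stand, on average, at 53% of their change in bond order; under 40% counts as early and over 60% as late, so it is central; the per cent of the stretch measures something else, the place on the way.

The path has a single stage. The transition state is s-cis: the non-reacting carbonyl group on C6 has its oxygen on the same side of its bond to C6 as the forming double bond C7-C6.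

Now back to H7-O4, H7-C7 and C6-S8. At 74% of the stretch of the path in which the bonds change, the electronic energy at B3LYP-D3(BJ)/def2-SVP in the gas phase is 16.5 kcal/mol above the minimum at the reactant end of the path, with H7-O4 at 1.01 Å (bond order 0.72), H7-C7 at 1.68 Å (0.13), C6-S8 at 2.62 Å (0.14).

The point at 74% of that stretch is not the path's end: its energy stands 10.5 kcal/mol above the minimum at the product end of the path. For the whole step the calculation gives a 6.0 kcal/mol reaction energy in electronic energy between the minima at the two ends of the path at B3LYP-D3(BJ)/def2-SVP in the gas phase. Oxidised sulfur needs a larger basis than def2-SVP. With the geometries unchanged, a better level, ωB97M-V/def2-TZVP, gives this step a reaction energy of +15.5 kcal/mol.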